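Start with the groups at the reacting atoms, as you can read them off the reaction drawn here: `C[C@:5]1([CH:4]=O)[CH:6]=[CH:2][CH:1]=[C:7]1c1ccccc1Cl>>C[C:5]1=[C:7](c2ccccc2Cl)[CH:1]=[CH:2][C@@H:6]1[CH:4]=O`. The step drawn here, read from left to right, is a [1,5]-sigmatropic shift of an acyl group around a cyclopentadiene ring.

What sits at C5? You find four bonds there: one to a methyl group, one to the formyl carbon C4, and two into the ring, to C6 and to C7. C5 is therefore a quaternary stereocentre, and it is the one saturated atom of the ring. The ring of the reactant is five-membered, and all its atoms are carbon. Walk round it and you meet C5, C6, C2, C1 and C7.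

And what are the neighbours of C5? C6 carries a hydrogen and is doubly bonded to C2. C7 carries a phenyl ring, with a chlorine on the ortho carbon of that ring, and is doubly bonded to C1. C2 and C1 each carry a hydrogen and are joined by a single bond. The formyl group keeps its hydrogen and its carbon-oxygen double bond on both sides of the arrow.

Which bonds change? C4-C5 breaks and C4-C6 forms, so the formyl carbon is bonded to the neighbouring ring atom in the product. C5-C7 rises to a double bond, and so does C2-C1. C6-C2 drops to a single bond, and so does C1-C7.

What is new in the product? C6 is now the saturated ring atom and the stereocentre, bearing its hydrogen and the formyl group, and the new double bond C5-C7 joins the carbon with the methyl group to the carbon with the chlorophenyl ring.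

Counted from the reactant at its lowest located minimum: electronic energies, gas phase, geometries from B3LYP-D3(BJ)/def2-SVP throughout. 0.0 kcal/mol: by so much this step's barrier moves from B3LYP-D3(BJ)/def2-SVP, 13.3 kcal/mol, to ωB97M-V/def2-TZVP, 13.3 kcal/mol. In its class, 60 steps computed alike, the same change comes to +2.2 kcal/mol in the median and to between 0.0 kcal/mol and +3.2 kcal/mol in eight of ten: this step lies at the lower edge of that span. A next step of this class computed alike: its barrier at B3LYP-D3(BJ)/def2-SVP plus the class's median, give or take 2.2 kcal/mol, is what to expect at ωB97M-V/def2-TZVP: it held in eight of ten or more of these steps. Tried on this step: 15.5 kcal/mol expected, 13.3 kcal/mol found at ωB97M-V/def2-TZVP: off by 2.2 kcal/mol, inside the allowance.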